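Start with what both paths share: one molecule, `CC[C:9]1=[C:3](C)[CH2:7][S@:6](=O)[O:1][CH2:8]1`. Read the ring around with me. C9 carries the ethyl group and is double-bonded to C3, which carries the methyl group. C3 is joined to the methylene carbon C7, C7 to the sulfur S6, S6 to the ring oxygen O1, O1 to the methylene carbon C8, and C8 back to C9. Count them: a ring of six atoms, with a second oxygen on S6 outside it.

What happens to this ring? Here is the reaction as drawn, the same for both paths: `CC[C:9]1=[C:3](C)[CH2:7][S@:6](=O)[O:1][CH2:8]1>>CC[C:9]([C:3](C)=[CH2:7])=[CH2:8].O=[S:6]=[O:1]`. Two bonds break, C7-S6 and C8-O1. The ring opens at both places and comes apart into the diene `[CH2:7]=[C:3](C)[C:9](=[CH2:8])CC` and sulfur dioxide, `O=[S:6]=[O:1]`. S6 keeps both its oxygens and ends up bonded to oxygen alone. C8, C9, C3 and C7 stay in one chain of four carbons, with C7 and C8 as its methylene ends. The ethyl group stays on C9 and the methyl group stays on C3. Now read the remaining bonds off the drawing: C7-C3 rises to a double bond, C9-C8 rises to a double bond, O1-S6 rises to a double bond, and C3-C9 drops to a single bond.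

Where, then, is the fork? In the bonds it is nowhere: both paths change the same ones, from the same reactant to the same products. The paths go by two names, exo and endo, and on each of them the reacting atoms form a ring of six atoms at the transition state.

Three questions stand open for you. How far has each path come at its transition state? How high is each barrier, counted from the shared reactant? And do the products separate the two paths at all?

Take the transition states. For the bonds, the bond orders are of Wiberg's kind, in the IAO basis, at B3LYP-D3(BJ)/def2-SVP. How evenly do the two breaking bonds move on the exo path? The optimised structure there has a synchronicity of 0.94 at the exo transition state. Ask the same of the endo path, and the calculation shows a synchronicity of 0.89 at the endo transition state. Where do the two saddle points stand along their paths? The transition state is central in both paths. Now set the two paths side by side, bond by bond: the two paths are about the same in the mean share of their change in bond order that the two breaking bonds have made, the share of its change in bond order that C7-S6 has made and the share of its change in bond order that C8-O1 has made, all at the transition state.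

On to the energies, and to your second question. Here the level is ωB97M-V/def2-TZVP//B3LYP-D3(BJ)/def2-SVP in the gas phase, energies are told in electronic energy and a barrier is measured from the reactant at its lowest located minimum, save where something else is named. What do the two saddle points come to, seen from that one reactant? Going from the exo path to the endo path lowers the barrier in electronic energy above the reactant at its lowest located minimum at ωB97M-V/def2-TZVP//B3LYP-D3(BJ)/def2-SVP in the gas phase by 3.7 kcal/mol, from 26.8 kcal/mol to 23.1 kcal/mol. With that gap in hand, the endo path is favoured over the exo path, of the paths computed.

Your third question looks at the far end of each path, where the diene and sulfur dioxide stand apart as separate molecules. What does the calculation have for that pair? The reaction energy in electronic energy between the separate, relaxed molecules of the two sides at ωB97M-V/def2-TZVP//B3LYP-D3(BJ)/def2-SVP in the gas phase on the exo path, 9.7 kcal/mol, and that on the endo path, 9.7 kcal/mol, are about the same.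

One last comparison of the two transition states, with the energies taken at the method of the geometries: the barrier in electronic energy above the reactant at its lowest located minimum at B3LYP-D3(BJ)/def2-SVP in the gas phase on the exo path, 22.1 kcal/mol, is higher than that on the endo path, 18.4 kcal/mol.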